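Question: for the step `C[C:7]#[N:6].C#[C:5][OH:9]>>C#[C:5]/[N:6]=[C:7](/C)[OH:9]`, what would one forecast for the barrier, for the lengths of the two forming bonds and for the position of the transition state from the structures alone, and what does the calculation give?

On seeing the structures, the forecaster thought of a four-centre exchange through a single cyclic transition state. The drawn structures say this much. The reactants are `C[C:7]#[N:6]` and `C#[C:5][OH:9]`, and the product is the one molecule `C#[C:5]/[N:6]=[C:7](/C)[OH:9]`. Between reactants and product N6-C5 forms, C7-O9 forms and O9-C5 breaks. The four reacting atoms C5, N6, C7 and O9 make up a ring of four atoms at the transition state.

The forecaster reasoned that an exchange in so small a ring would be electronically unfavourable, since all three changing bonds would have to be partly developed at once. It reasoned that the nitrile carbon would be only a weak electrophile toward the hydroxyl oxygen, and that the oxygen's bond to the alkyne carbon would be strong. The methyl group was thought to be a mild donor that would give no real help. The forecaster judged that the ethynyl carbon could accept the nitrogen, but that the alkyne would offer no conjugative relief. From these points a costly climb was expected.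

On geometry, the forecaster argued that both new bonds would need real bonding before the old carbon-oxygen bond would let go. It therefore expected a transition state that would sit in the middle between the two sides. It expected the bond from nitrogen to the alkyne carbon to be the shorter of the two forming bonds, since the nitrogen lone pair should reach that carbon readily.

The RGD1 data set gives the saddle point and the energies: electronic energies at B3LYP-D3/TZVP in the gas phase, each side as the set optimised it, each molecule on its own. Ours, on the set's geometries, are the bond orders (Wiberg, IAO basis) and the IAO charges, at B3LYP-D3(BJ)/def2-SVP. The set assigned the saddle point to this reaction with a trained classifier, and it reports no path followed from it at a DFT level.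

The geometry comes first. The saddle point shows lengths of 1.49 Å for N6-C5 and 1.80 Å for C7-O9 and 1.54 Å for O9-C5 at the transition state. Of the two bonds to oxygen, C7-O9 at the transition state, 1.80 Å, is longer than O9-C5, 1.54 Å. The bond orders tell how much bonding stands behind these lengths: the bond order of C7-O9 at the transition state, 0.48, is smaller than that of N6-C5, 0.89. The bond to be given up has an O9-C5 bond order of 0.73 at the transition state, and the nitrile bond has a C7-N6 bond order of 2.07. As shares of each bond's own change, N6-C5 stands at 73% of its change in bond order, and C7-O9 stands at 42% of its change in bond order. For the breaking bond, O9-C5 stands at 37% of its change in bond order. On the two forming bonds: at the transition state, N6-C5 is further along than C7-O9. Over the whole ring, on average the three forming and breaking bonds stand at 51% of their change in bond order at the transition state, and the calculation gives a synchronicity of 0.78 at the transition state.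

The charges in the ring come next. The calculation gives a charge of -0.44 e on O9 at the transition state and a charge of 0.31 e on C7. On the other pair it gives a charge of -0.21 e on N6 and a charge of 0.15 e on C5.

Now the energies. The calculation gives a barrier above the separate reactants that comes to 67.3 kcal/mol. For the whole step it gives a -18.4 kcal/mol reaction energy. For the back reaction it gives a reverse barrier above the product that comes to 85.7 kcal/mol.

The verdicts come item by item. On the height of the climb: the blind forecast of 45.0 kcal/mol for the barrier lies 22.3 kcal/mol under the calculated value. On the bond from nitrogen: the blind forecast of 1.80 Å for N6-C5 at the transition state is 0.31 Å longer than the calculated value. On the bond to oxygen: the forecast of 1.90 Å for C7-O9 is 0.10 Å longer than the calculated value and counts as a hit. On where the saddle point stands between the two sides: the blind forecast that the transition state would be central holds: the transition state is central.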